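What lay open to the forecaster in this case was the drawing, together with the bonds that change, the level and the medium; no number of the calculation lay open to it. The step is drawn as `CC(C)(C)[C@:1](C)([C:8](=[O:4])[O-:7])[N+:5](=[O:3])[O-:2]>>CC(C)(C)/[C:1](C)=[N+:5](/[O-:3])[O-:2].[C:8](=[O:4])=[O:7]`. The step drawn here, read from left to right, is a loss of carbon dioxide from a nitroacetate anion.

C1 is a quaternary carbon bearing a methyl group, a tert-butyl group, the nitro nitrogen N5 and the carboxylate carbon C8. The negative charge of the carboxylate is drawn on O7. On the product side C8 stands apart, doubly bonded to both O7 and O4. C1 is doubly bonded to N5, which carries a formal positive charge and bears O2 and O3, each drawn with a negative charge. C8-C1 breaks, C1-N5 rises to a double bond, and N5-O3 drops to a single bond.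

From these structures one would expect the electron pair of C8-C1 to stay on C1 and pass into the nitro group. The forecaster reasoned that the nitro group would soak up the charge on C1 from the very start of the stretch. It argued that this should ease the barrier. The forecaster judged that the flattening of C1 would ease the barrier further and would shift the saddle toward the reactant. It reasoned that the tert-butyl group would resist that flattening and hold the saddle back. The forecaster assumed that the polar continuum would favour the localized carboxylate over the diffuse charge at the saddle and would add to the barrier. The forecaster concluded that these effects should meet in a central transition state. It guessed one figure for the barrier and one length for C8-C1 at the saddle.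

The setting, unless another is named: enthalpy, ωB97M-V/def2-TZVP//B3LYP-D3(BJ)/ma-def2-SVP (with p functions on hydrogen), a conductor-like polarizable continuum model of water, with a barrier measured from the reactant at its lowest located minimum; the geometries were optimised in that medium too. The path has a single stage, and the saddle point has a single imaginary frequency of 353i cm-1. How high is the climb to that saddle point? The calculation gives a barrier that comes to 18.1 kcal/mol above the reactant at its lowest located minimum, in enthalpy at ωB97M-V/def2-TZVP//B3LYP-D3(BJ)/ma-def2-SVP (with p functions on hydrogen) in a conductor-like polarizable continuum model of water. The blind forecast of 21.0 kcal/mol for the barrier in enthalpy above the reactant at its lowest located minimum at ωB97M-V/def2-TZVP//B3LYP-D3(BJ)/ma-def2-SVP (with p functions on hydrogen) in a conductor-like polarizable continuum model of water came out 2.9 kcal/mol too high. The step as a whole carries a reaction energy of 13.2 kcal/mol between the separate, relaxed molecules of the two sides, in enthalpy at ωB97M-V/def2-TZVP//B3LYP-D3(BJ)/ma-def2-SVP (with p functions on hydrogen) in a conductor-like polarizable continuum model of water.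

How long is C8-C1 along the way? The optimised structures have C8-C1 measuring 1.59 Å at the reactant end of the path and C8-C1 measuring 2.33 Å at the transition state. The forecast of 2.10 Å for C8-C1 came out 0.23 Å too short.

The electrons are the next question. The bond orders are of Wiberg's kind, in the IAO basis and the charges are IAO charges, at B3LYP-D3(BJ)/ma-def2-SVP (with p functions on hydrogen). At the carboxylate carbon the calculation has a charge of 0.51 e on C8 at the reactant end of the path and a charge of 0.62 e on C8 at the transition state. At the other carbon of the breaking bond it has a charge of 0.02 e on C1 at the reactant end of the path and a charge of -0.07 e on C1 at the transition state.

How far has each bond gone at the saddle point? The breaking bond shows a bond order of 0.21 for C8-C1, and C8-C1 stands at 76% of its change in bond order. The two carbon-oxygen bonds of the leaving unit show a bond order of 1.81 for O7-C8 and a bond order of 1.79 for C8-O4. On the nitro side the saddle point has a bond order of 1.27 for C1-N5, a bond order of 1.25 for N5-O3 and a bond order of 1.27 for N5-O2. The blind forecast that the transition state would be central does not hold: the saddle point is late.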